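What happens in this step, `c1cncc([C:1]([C:4]2=[C:8]([CH3:9])CCCC2)=[O:5])c1>>c1cncc(/[C:1](=[C:4]2\CCCC[C:8]2=[CH2:9])[OH:5])c1`, how high is its barrier, and what does its transition state look like?

At first sight the forecaster pictured H9 leaving the methyl carbon C9 and crossing the conjugated framework to land on O5. As drawn, from left to right, this step is a [1,5] sigmatropic shift of hydrogen from a methyl group, cis to the carbonyl group, to the oxygen of an enone or enal, giving a dienol.

Let us read the drawing slowly, since everything else rests on it. C1 carries the pyridine ring, the carbonyl oxygen O5 and the ring carbon C4. C4 and C8 share the double bond of a six-membered ring, and C8 carries the methyl carbon C9, which holds H9. On the right-hand side, H9-O5 forms and H9-C9 breaks. C9-C8 rises to a double bond, and C4-C1 rises to a double bond as well. C8-C4 drops to a single bond, and C1-O5 drops to a single bond. The product therefore has a hydroxyl group on C1 and an exocyclic methylene at C8.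

Now come back to the forecaster, who reasoned from the two ends of the step. The forecaster reasoned that the right-hand side should lie uphill of the left. A ketone was thought to be more stable than its enol. The forecaster argued that the exocyclic double bond would also be less substituted than the tetrasubstituted ring double bond. From an uphill step the forecaster inferred that the saddle should lie late. The carbon-hydrogen bond should then be stretched, and the oxygen-hydrogen bond should be close to its final length. The forecaster judged oxygen to be a good acceptor of hydrogen. It reasoned that the uphill character would still raise the saddle. The forecaster concluded with one figure for the barrier and one length for each of the two bonds to H9.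

Let us turn to the calculation and take one question at a time. Throughout, energies are given in enthalpy at B3LYP-D3(BJ)/def2-TZVP//B3LYP-D3(BJ)/def2-SVP in the gas phase and a barrier is counted from the reactant at its lowest located minimum, unless something else is named. For the two ends of the path the calculation gives a reaction energy of 12.5 kcal/mol in enthalpy between the reactant and the product, each at its lowest located minimum at B3LYP-D3(BJ)/def2-TZVP//B3LYP-D3(BJ)/def2-SVP in the gas phase. The transition state is reached over a barrier that comes to 28.7 kcal/mol in enthalpy above the reactant at its lowest located minimum at B3LYP-D3(BJ)/def2-TZVP//B3LYP-D3(BJ)/def2-SVP in the gas phase. The blind forecast of 38.0 kcal/mol for the barrier in enthalpy above the reactant at its lowest located minimum at B3LYP-D3(BJ)/def2-TZVP//B3LYP-D3(BJ)/def2-SVP in the gas phase lies 9.3 kcal/mol over the calculated value.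

Next, follow the hydrogen itself, beginning with the bond it leaves. The methyl group starts with H9-C9 measuring 1.10 Å at the reactant end of the path. The optimised saddle structure has H9-C9 measuring 1.38 Å at the transition state. The forecast of 1.38 Å for H9-C9 is exactly the calculated value and counts as a hit.

Now look at the other side of the same hydrogen. The oxygen stands at the saddle point with H9-O5 measuring 1.24 Å. The forecast of 1.20 Å for H9-O5 is 0.04 Å shorter than the calculated value and counts as a hit. The hydroxyl group of the dienol comes with H9-O5 measuring 0.97 Å at the product end of the path.

Lengths tell only part of the story, so we also want the electrons. To follow them, note that the charges are IAO charges and the bond orders are of Wiberg's kind, in the IAO basis, at B3LYP-D3(BJ)/def2-SVP. The migrating hydrogen carries 0.14 e on H9 at the reactant end of the path and 0.27 e on H9 at the transition state. On the carbon side stand -0.39 e on C9 at the reactant end of the path and -0.46 e on C9 at the transition state. On the oxygen side stand -0.41 e on O5 at the reactant end of the path and -0.44 e on O5 at the transition state.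

The bond orders at the saddle point cover the whole framework. Around the hydrogen the calculation has H9-C9 with a bond order of 0.44 and H9-O5 with a bond order of 0.42. Of the two bonds drawn double on the right, the saddle point has C9-C8 with a bond order of 1.37 and C4-C1 with a bond order of 1.35. Of the two drawn double on the left, it has C8-C4 with a bond order of 1.35 and C1-O5 with a bond order of 1.38.

That leaves the look of the transition state, which we can now read along the path. The path has a single stage. H9-C9 stands at 56% of its change in bond order at the transition state, and H9-O5 stands at 51% of its change in bond order. H9-C9 and H9-O5 are about equally far along at the transition state, with a synchronicity of 0.96 at the transition state. The two forming and breaking bonds have made 53% of their change in bond order on average at the transition state. The blind forecast that the transition state would be late does not hold: the transition state is central.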